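How high is the barrier of this step, and from where is it counted?

Let us start with the structures as drawn: `c1ccc([N+:8](=[CH2:1])[O-:5])cc1.Fc1ccccc1[C:2]#[CH:4]>>Fc1ccccc1[C:2]1=[CH:4][CH2:1][N:8](c2ccccc2)[O:5]1`. C1 is a methylene end joined to N8, and N8 carries both O5 and a phenyl ring. C4 is the terminal alkyne carbon with its one hydrogen, and C2 bears the benzene ring with a fluorine ortho to the alkyne. Two bonds form, C1-C4 and O5-C2. C1-N8 drops to a single bond, and C2-C4 drops from a triple to a double bond. The product holds a five-membered ring.

The step drawn here, read from left to right, is a 1,3-dipolar cycloaddition of a nitrone to an alkyne.

What would these structures lead one to expect? The forecaster reasoned that the linear alkyne must bend appreciably at the transition state. It thought that the frontier orbital gap would not be especially favourable. The forecaster argued that the phenyl group on N8 would delocalise the nitrone and raise the barrier modestly. It expected the fluorinated ring to help the attack of C1 on C4 a little, and it expected the fluorine to add slight resistance near C2. For the overall energy, the forecaster reasoned that trading two pi bonds for two sigma bonds would be strongly favourable. It thought that the ring double bond and the weak nitrogen-oxygen single bond left in the product would offset part of that, and it expected some conjugation of the nitrone to be lost.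

Now for the numbers: energies are given in electronic energy at ωB97M-V/def2-TZVP//B3LYP-D3(BJ)/def2-SVP in the gas phase and a barrier is counted from the separated molecules, unless something else is named. The calculation gives a 9.4 kcal/mol barrier above the separated molecules, in electronic energy at ωB97M-V/def2-TZVP//B3LYP-D3(BJ)/def2-SVP in the gas phase. The blind forecast of 18.0 kcal/mol for the barrier in electronic energy above the separated molecules at ωB97M-V/def2-TZVP//B3LYP-D3(BJ)/def2-SVP in the gas phase turned out 8.6 kcal/mol too high.

Next comes the starting point of the count. A second zero lies at the reactant end of the path, where the two molecules sit as a complex. From there the same saddle point has a 15.2 kcal/mol barrier above the complex of the two partners, in electronic energy at ωB97M-V/def2-TZVP//B3LYP-D3(BJ)/def2-SVP in the gas phase. The distance between the two zeros can also be stated at the level of the geometry. Counted from the complex of the two partners the barrier in electronic energy at B3LYP-D3(BJ)/def2-SVP in the gas phase is 8.3 kcal/mol higher than counted from the separated molecules. The depth of the complex is no sharp number here: in a double-zeta basis close partners borrow each other's basis functions, and that lowers both the complex and the transition state by a few kcal/mol against the separated molecules.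

Now keep the geometries and change the method. Side by side, the barrier in electronic energy above the separated molecules in the gas phase, always with the saddle point and the minima on both sides as optimised at B3LYP-D3(BJ)/def2-SVP, comes to 2.6 kcal/mol at B3LYP-D3(BJ)/def2-SVP, 8.8 kcal/mol at B3LYP/6-31G(d), 5.7 kcal/mol at PBE0-D3(BJ)/def2-TZVP, 6.5 kcal/mol at ωB97X-D/def2-SVP and 9.4 kcal/mol at ωB97M-V/def2-TZVP. The shifts come one at a time. With B3LYP-D3(BJ)/def2-SVP as the reference, B3LYP/6-31G(d)//B3LYP-D3(BJ)/def2-SVP gives a barrier, counted from the separated molecules, that is 6.2 kcal/mol higher, in electronic energy in the gas phase. Next, with B3LYP-D3(BJ)/def2-SVP as the reference, PBE0-D3(BJ)/def2-TZVP//B3LYP-D3(BJ)/def2-SVP gives a barrier, counted from the separated molecules, that is 3.1 kcal/mol higher, in electronic energy in the gas phase. Finally, with B3LYP-D3(BJ)/def2-SVP as the reference, ωB97X-D/def2-SVP//B3LYP-D3(BJ)/def2-SVP gives a barrier, counted from the separated molecules, that is 3.9 kcal/mol higher, in electronic energy in the gas phase.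

The last question is where the step leads. The separated molecules end in a reaction energy that comes to -54.9 kcal/mol between the separate, relaxed molecules of the two sides, in electronic energy at ωB97M-V/def2-TZVP//B3LYP-D3(BJ)/def2-SVP in the gas phase. The blind forecast of -40.0 kcal/mol for the reaction energy in electronic energy between the separate, relaxed molecules of the two sides at ωB97M-V/def2-TZVP//B3LYP-D3(BJ)/def2-SVP in the gas phase turned out 14.9 kcal/mol too high. The path itself closes with a reaction energy that comes to -47.5 kcal/mol between the minima at the two ends of the path, in electronic energy at ωB97M-V/def2-TZVP//B3LYP-D3(BJ)/def2-SVP in the gas phase. The geometry's own method reports a reaction energy that comes to -46.0 kcal/mol between the minima at the two ends of the path, in electronic energy at B3LYP-D3(BJ)/def2-SVP in the gas phase.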